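Start with what sits at the reacting atoms in the reaction as drawn: `COC(=O)C[S:9][O:4][CH2:8][C:1]#[CH:5]>>COC(=O)C[S@@:9]([CH:5]=[C:1]=[CH2:8])=[O:4]`. As drawn, from left to right, this step is a [2,3]-sigmatropic rearrangement of a propargylic sulfenate to an allenyl sulfoxide.

The reactant, `COC(=O)C[S:9][O:4][CH2:8][C:1]#[CH:5]`, has a sulfur-oxygen single bond in the middle of its chain. On one side, S9 carries a methylene group, and that methylene is joined to the carbonyl carbon of a methyl ester. The ester group thus stands one carbon away from sulfur, and none of its bonds changes in this step. On the other side, S9 is bonded to O4, and O4 is bonded to C8, a methylene carbon with two hydrogens. C8 is joined to C1, the inner alkyne carbon, which bears no hydrogen. C1 is triply bonded to C5, the terminal alkyne carbon, which bears one hydrogen.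

The reacting atoms are S9, O4, C8, C1 and C5, and at the saddle point they form a ring of five atoms. One bond forms and one breaks. C5-S9 forms, joining sulfur to the terminal alkyne carbon. C8-O4 breaks, which parts oxygen from the methylene carbon. C1-C8 rises to a double bond, and O4-S9 rises to a double bond. C5-C1, a triple bond in the reactant, is a double bond in the product.

What is new in the product, `COC(=O)C[S@@:9]([CH:5]=[C:1]=[CH2:8])=[O:4]`, is an allene and a sulfoxide. S9 now bears C5 of the allene, the doubly bonded O4 and the methylene of the ester arm, and it is drawn as a stereocentre of one configuration.

Electronic energies in the gas phase, barriers from the reactant at its lowest located minimum; both levels on geometries from B3LYP-D3(BJ)/def2-SVP. At M06-2X/def2-TZVP this step's barrier is 23.5 kcal/mol, at ωB97M-V/def2-TZVP 21.8 kcal/mol: a move by -1.7 kcal/mol. The class's own record, 42 steps computed alike: a median move of -1.7 kcal/mol, eight of ten from -2.4 kcal/mol to -1.3 kcal/mol: this step lies inside that span. A next step of this class computed alike: its barrier at M06-2X/def2-TZVP plus the class's median, give or take 0.7 kcal/mol, is what to expect at ωB97M-V/def2-TZVP: it held in eight of ten or more of these steps. For this step too the sum came within the allowance: 21.8 kcal/mol, 0.0 kcal/mol from its barrier at ωB97M-V/def2-TZVP; without the median added the miss is 1.7 kcal/mol; this step is itself among the 42 steps counted.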